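Study notes, one step. As drawn: `c1cc(C(c2ccc(cc2)C(N[C@@H]2C(N3[CH:1]C(C)(C)S[C@H]23)=O)=O)=O)ccc1.[CH2:3]=[CH:4]C(=O)OC>>C1(=O)N2[C@H](SC(C)(C)[C@@H:1]2[CH2:3][CH:4]C(OC)=O)[C@@H]1NC(=O)c1ccc(cc1)C(=O)c1ccccc1`.

Groups first. The substrate is bicyclic: a five-membered ring holding sulfur, fused to a four-membered lactam ring through a shared nitrogen and a shared carbon. C1 is the radical carbon and bears one hydrogen; its neighbours are that shared nitrogen and the ring carbon with two methyl groups. On the methyl acrylate, C3 is the bare methylene end of the alkene, and C4 carries the ester group and one hydrogen.

Now the bonds. C1-C3 forms, and C3-C4 falls to a single bond. As drawn, no bond breaks, and in the product the unpaired electron is on C4, beside the ester group. In kind, the step is an attack of a carbon radical on an alkene that carries an acceptor group.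

Open questions: how far apart are C1 and C3 at the transition state? How much of its double-bond length does C3-C4 keep there? How high does the barrier lie, and where does the step finish?

Geometry comes first. The computation yields C1-C3 at 2.25 Å at the saddle point, alongside C3-C4 at 1.36 Å in the transition structure. For the alkene bond, the two outer pictures have C3-C4 at 1.32 Å at the reactant end and C3-C4 at 1.48 Å at the product end. The new bond comes out as C1-C3 at 1.54 Å at the product end of the path.

Now the energies: barriers start from the complex of the two partners, as gas-phase free energy (1 atm, 298 K, low modes after Grimme). OrbMol v2 (a neural network potential) gave the energies and structures. The step has a barrier of 9.4 kcal/mol. Its balance is a -17.9 kcal/mol reaction energy, from the first minimum to the last. The barrier is counted from one conformer and arrangement of the partners, and a lower one may exist. The potential imitates ωB97M-V/def2-TZVPD.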